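I start with what sits on the reacting atoms. In `CC(=O)[C:8]#[N+:2][O-:5]` an acetyl group hangs on C8, and C8, N2 and O5 stand in a row, with formal charges on N2 and O5. In `O=[N+]([O-])[CH:1]=[CH2:9]` a nitro group sits on C1, and C9 is a plain methylene end. The product is `CC(=O)[C:8]1=[N:2][O:5][CH2:9][C@H:1]1[N+](=O)[O-]`, a five-membered ring as drawn.

I commit to the bonds. C8-C1 forms. O5-C9 forms. C1-C9 drops to a single bond. C8-N2 drops from a triple to a double bond. Acetyl and nitro end up on neighbouring ring carbons.

How high is the climb? The forecaster reasoned that both partners carry groups that pull electrons away. It thought that the orbital match should therefore be poorer than with an electron-rich alkene. It expected a middling climb, and it expected the nitro group on the attacked carbon to add something to it.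

How much energy comes out? The forecaster argued that pi bonds and a weak terminal bond of the dipole would be traded for two sigma bonds, but it was mistaken about the terminal bond: only pi bonds are given up, and N2-O5 stays a single bond. It expected the acetyl group to stay conjugated with the ring's carbon-nitrogen double bond, and it expected a strongly negative reaction energy.

Now I need numbers, and a convention comes before them: the level is ωB97M-V/def2-TZVP//B3LYP-D3(BJ)/def2-SVP in the gas phase and the energies are given in electronic energy, unless something else is named; a barrier is counted from the separated molecules. For this saddle point I get an 11.1 kcal/mol barrier in electronic energy above the separated molecules at ωB97M-V/def2-TZVP//B3LYP-D3(BJ)/def2-SVP in the gas phase. On the climb, the blind forecast of 12.0 kcal/mol for the barrier in electronic energy above the separated molecules at ωB97M-V/def2-TZVP//B3LYP-D3(BJ)/def2-SVP in the gas phase lies 0.9 kcal/mol over the calculated value and counts as a hit. The product side brings a reaction energy of -51.5 kcal/mol in electronic energy between the separate, relaxed molecules of the two sides at ωB97M-V/def2-TZVP//B3LYP-D3(BJ)/def2-SVP in the gas phase. The blind forecast of -42.0 kcal/mol for the reaction energy in electronic energy between the separate, relaxed molecules of the two sides at ωB97M-V/def2-TZVP//B3LYP-D3(BJ)/def2-SVP in the gas phase lies 9.5 kcal/mol over the calculated value.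

One saddle point, several numbers. I keep the geometries and change the level: with the saddle point and the minima on both sides kept as optimised at B3LYP-D3(BJ)/def2-SVP, the barrier in electronic energy above the separated molecules in the gas phase comes to 5.9 kcal/mol at B3LYP-D3(BJ)/def2-SVP, 9.8 kcal/mol at B3LYP-D3(BJ)/def2-TZVP, 11.5 kcal/mol at M06-2X/6-311+G(d,p), 13.8 kcal/mol at M06-2X/def2-TZVP and 11.1 kcal/mol at ωB97M-V/def2-TZVP. I take the shifts one by one. To begin, going from B3LYP-D3(BJ)/def2-SVP to B3LYP-D3(BJ)/def2-TZVP//B3LYP-D3(BJ)/def2-SVP, in electronic energy in the gas phase, raises the barrier, counted from the separated molecules, by 3.8 kcal/mol. Next, going from B3LYP-D3(BJ)/def2-SVP to M06-2X/6-311+G(d,p)//B3LYP-D3(BJ)/def2-SVP, in electronic energy in the gas phase, raises the barrier, counted from the separated molecules, by 5.6 kcal/mol. Finally, going from B3LYP-D3(BJ)/def2-SVP to M06-2X/def2-TZVP//B3LYP-D3(BJ)/def2-SVP, in electronic energy in the gas phase, raises the barrier, counted from the separated molecules, by 7.9 kcal/mol.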